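Which bonds have to be made and broken when these two molecules react?

The reaction as drawn is `CC(=O)O/[CH:7]=[CH:3]/[CH:9]=[CH:8]/C.N#C[C:1]#[CH:5]>>CC(=O)O[C@H:7]1[CH:3]=[CH:9][C@@H:8](C)[CH:5]=[C:1]1C#N`. The step drawn here, read from left to right, is a Diels-Alder reaction with an alkyne as the dienophile.

Two bonds have to be made, C8-C5 and C7-C1, and no bond breaks. Four other bonds change their order.

Take the partners in turn. The diene `C/[CH:8]=[CH:9]/[CH:3]=[CH:7]/OC(C)=O` is an open chain of four carbons, C7, C3, C9 and C8, with one double bond between C7 and C3 and another between C9 and C8, joined by the single bond C9-C3. Both double bonds are drawn trans. C7 carries one hydrogen and an acetoxy group, bound through its ester oxygen. C8 carries one hydrogen and a methyl group, and C3 and C9 carry one hydrogen each. The alkyne `[CH:5]#[C:1]C#N` has the triple bond C5-C1. C5 carries one hydrogen, and C1 carries the cyano group.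

Now the changes, bond by bond. At one end of the diene, C8-C5 forms, joining the methyl-bearing carbon to the alkyne carbon with the hydrogen. At the other end, C7-C1 forms, joining the acetoxy-bearing carbon to the cyano-bearing carbon. C8-C9 drops to a single bond, and C3-C7 drops to a single bond. C9-C3 rises to a double bond. C5-C1, a triple bond in the alkyne, drops to a double bond.

The product `CC(=O)O[C@H:7]1[CH:3]=[CH:9][C@@H:8](C)[CH:5]=[C:1]1C#N` holds a new six-membered carbon ring, with double bonds at C9-C3 and C5-C1. C7 and C8 are now drawn as stereocentres, bearing the acetoxy group and the methyl group, and the cyano group stands on C1.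

Counted from the separated molecules; in this class two molecules meet at the saddle point; all at B3LYP-D3(BJ)/def2-SVP in the gas phase, the geometries and harmonic frequencies too. Zero-point energy is what a molecule's vibrations keep at absolute zero; a barrier takes in its change from starting point to saddle point. A correction of +1.3 kcal/mol leads from 8.1 kcal/mol in electronic energy to 9.4 kcal/mol with zero-point energy. 78 reactions of the class are counted: their median correction is +1.0 kcal/mol, and four of five run from +0.6 kcal/mol to +1.2 kcal/mol. For a further reaction of the class: its electronic barrier plus 1.0 kcal/mol, margin 0.4 kcal/mol: enough in at least four of five counted reactions. For this reaction the sum is 9.1 kcal/mol, the computed barrier 9.4 kcal/mol: a gap of 0.3 kcal/mol, inside the margin. B3LYP-D3(BJ)/def2-SVP puts this step's electronic barrier too low: on the same geometries ωB97M-V/def2-TZVP gives 15.5 kcal/mol.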